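Notes to self on the bromofuran plus crotononitrile cycloaddition. Start from the drawings. The diene is `Br[c:5]1[cH:2][cH:6]o[cH:3]1`: a five-membered ring with one oxygen, where C3 and C6 are the two carbons next to that oxygen. Bromine sits on C5, and C5 is bonded to C3. C6 has only the unsubstituted C2 beside it. The two ends of the diene are therefore different: C3 has the brominated carbon as neighbour, C6 does not. The alkene is `C/[CH:4]=[CH:7]/C#N`: C4 carries the methyl group, C7 carries the cyano group.

Two carbon-carbon bonds form in every case, one at C3 and one at C6. The fork is which alkene carbon goes where. In the para pairing C6-C7 forms and C3-C4 forms. In the meta pairing C6-C4 forms and C3-C7 forms. Each pairing comes in an endo and an exo version, which gives four paths: endo para, endo meta, exo para, exo meta. The reacting atoms form a ring of six atoms at each saddle point. In the products C2-C5 rises to a double bond, while C4-C7, C2-C6 and C3-C5 drop to single bonds. One full equation for reference, the endo para one: `Br[c:5]1[cH:2][cH:6]o[cH:3]1.C/[CH:4]=[CH:7]/C#N>>C[C@@H:4]1[C@@H:3]2O[C@@H:6]([CH:2]=[C:5]2Br)[C@H:7]1C#N`.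

Questions to carry through. How long are the two new bonds at each saddle point? How far has each come? How high is each barrier, and how far apart do the four lie?

Geometry before energies. On endo para, C3-C4 at the transition state of the endo para path, 1.96 Å, is shorter than C6-C7, 2.33 Å. On endo meta, C3-C7 at the transition state of the endo meta path, 2.27 Å, is longer than C6-C4, 2.01 Å. On exo para, C6-C7 at the transition state of the exo para path, 2.29 Å, is longer than C3-C4, 1.98 Å. On exo meta, C3-C7 at the transition state of the exo meta path, 2.23 Å, is longer than C6-C4, 2.02 Å.

For progress I need a definition: by bond order is meant the Wiberg bond order in the IAO basis, at B3LYP-D3(BJ)/def2-SVP. Endo para: C6-C7 has covered 35% of the way to its product bond order at the transition state of the endo para path, and C3-C4 has covered 55% of the way to its product bond order. Endo meta: C6-C4 has covered 53% of the way to its product bond order at the transition state of the endo meta path, and C3-C7 has covered 38% of the way to its product bond order. Exo para: C6-C7 has covered 36% of the way to its product bond order at the transition state of the exo para path, and C3-C4 has covered 55% of the way to its product bond order. For that path the calculation adds that at the transition state of the exo para path, C3-C4 is further along than C6-C7. Exo meta: C6-C4 has covered 52% of the way to its product bond order at the transition state of the exo meta path, and C3-C7 has covered 39% of the way to its product bond order. On where the saddle points sit along the way, the transition state is central in all four paths.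

Now the energies. Convention for these notes: energies are given in electronic energy at ωB97M-V/def2-TZVP//B3LYP-D3(BJ)/def2-SVP in the gas phase, unless something else is named, and a barrier is counted from the separated molecules. Endo para has a barrier on the endo para path of 20.1 kcal/mol in electronic energy above the separated molecules at ωB97M-V/def2-TZVP//B3LYP-D3(BJ)/def2-SVP in the gas phase. Its product side comes with a reaction energy of -15.1 kcal/mol in electronic energy between the separate, relaxed molecules of the two sides at ωB97M-V/def2-TZVP//B3LYP-D3(BJ)/def2-SVP in the gas phase on the endo para path. Keeping endo and swapping the pairing, going from the endo para path to the endo meta path raises the barrier in electronic energy above the separated molecules at ωB97M-V/def2-TZVP//B3LYP-D3(BJ)/def2-SVP in the gas phase by 1.8 kcal/mol, from 20.1 kcal/mol to 21.9 kcal/mol. Next pair to set side by side: the barrier in electronic energy above the separated molecules at ωB97M-V/def2-TZVP//B3LYP-D3(BJ)/def2-SVP in the gas phase on the endo meta path, 21.9 kcal/mol, and that on the exo para path, 21.1 kcal/mol, are about the same. For the two exo paths, the barrier in electronic energy above the separated molecules at ωB97M-V/def2-TZVP//B3LYP-D3(BJ)/def2-SVP in the gas phase on the exo para path, 21.1 kcal/mol, and that on the exo meta path, 21.0 kcal/mol, are about the same. Across all four the computed values span a range of 1.8 kcal/mol between the lowest and the highest value of the barrier in electronic energy above the separated molecules at ωB97M-V/def2-TZVP//B3LYP-D3(BJ)/def2-SVP in the gas phase in the series.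

What about endo para against each exo path? For the same pairing, the barrier in electronic energy above the separated molecules at ωB97M-V/def2-TZVP//B3LYP-D3(BJ)/def2-SVP in the gas phase of the exo para path and that of the endo para path lie 1.0 kcal/mol apart, which counts as about the same. For the other pairing, the barrier in electronic energy above the separated molecules at ωB97M-V/def2-TZVP//B3LYP-D3(BJ)/def2-SVP in the gas phase of the exo meta path and that of the endo para path lie 0.9 kcal/mol apart, which counts as about the same. Verdict to remember: the endo para path and the exo meta path lie too close to name a winner.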